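`[CH:5]#[N+:4][CH2-:9].C[C:1](C=O)=[CH2:2]>>C[C@@:1]1(C=O)[CH:5]=[N:4][CH2:9][CH2:2]1`

`[CH:5]#[N+:4][CH2-:9].CS[C:1](C)=[CH2:2]>>CS[C@@:1]1(C)[CH:5]=[N:4][CH2:9][CH2:2]1`

The two reactions shown share their class: either one, taken from left to right as drawn, is a 1,3-dipolar cycloaddition of a nitrile ylide to an alkene.

The formyl member and the methylthio member have the same nitrile ylide on the left-hand side, `[CH:5]#[N+:4][CH2-:9]`, with a formal plus charge on N4 and a formal minus charge on C9. Its partner is an alkene: `C[C:1](C=O)=[CH2:2]` in the formyl member, `CS[C:1](C)=[CH2:2]` in the methylthio member. The right-hand side of each member is a single uncharged molecule with a five-membered ring that holds one nitrogen. In both, the right-hand side has two bonds that the left-hand side lacks, C5-C1 and C9-C2, and the ring runs through C1, C5, N4, C9 and C2. The double bond C1-C2 drops to a single bond, the triple bond C5-N4 drops to a double bond, and no pair of bonded atoms comes apart. The formyl member carries a formyl group where the methylthio member carries a methylthio group, attached through sulfur. On each side this group stands directly on C1, an atom whose bonds change: on the left on an alkene carbon, on the right on a ring carbon bonded to C5 and C2.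

Neither the level nor the medium changes: each number is a reaction energy at B3LYP-D3(BJ)/def2-SVP in the gas phase; lower means further towards the negative; at 1.0 kcal/mol or less apart, two reaction energies are too close to call; both reaction energies are defined alike: the difference between the separate, relaxed molecules of the two sides, with the left-hand side subtracted; neither kind of energy has structures of its own: structures and harmonic frequencies are those of B3LYP-D3(BJ)/def2-SVP; zero-point correction means adding, for each molecule, the energy that its harmonic vibrations keep at absolute zero. In electronic energy the reaction energy of the formyl member is -64.5 kcal/mol and that of the methylthio member -70.6 kcal/mol; the two differ by 6.1 kcal/mol, with the methylthio member the lower. The formyl member has a reaction energy of -58.4 kcal/mol in the zero-point-corrected energy, the methylthio member one of -64.1 kcal/mol: the methylthio member is lower in reaction energy by 5.7 kcal/mol. On paper, the methylthio member's reaction forwards and the formyl member's backwards add up to an exchange, whose energy is the methylthio member's reaction energy less the formyl member's. The formyl member's reaction energy shifts by +6.1 kcal/mol between electronic energy and the zero-point-corrected energy; the methylthio member's shifts by +6.5 kcal/mol; the difference between the two changes by 0.4 kcal/mol, from -6.1 kcal/mol to -5.7 kcal/mol. For this class the count runs over 149 pairs, which draw on 176 reactions: one reaction energy shifts by 6.2 kcal/mol and a pair's difference by 0.2 kcal/mol (median sizes); in eight pairs out of ten the difference changes by 0.5 kcal/mol at most; 115 pairs can be ranked in electronic energy, and in the zero-point-corrected energy the ranking is unchanged in 112, reversed in none and lost, as too close, in 3; that count includes this pair. For one more pair from the class, take the difference as it stands in electronic energy and use that value in the zero-point-corrected energy: eight pairs out of ten stay within 0.5 kcal/mol; in 112 of the 115 ranked pairs the lower member stays the same; single reaction energies are shifted at least twice as much, 6.2 kcal/mol against 0.2 kcal/mol in the median; the counts compare one setting with the other and give no verdict on the harmonic treatment. The rule, applied to this pair, misses by 0.4 kcal/mol, within the 0.5 kcal/mol allowed; the methylthio member stays the lower member, in electronic energy and in the zero-point-corrected energy.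

How often such an estimate holds was counted on some computed cases of the class; for further cases it may hold less often.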